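Which bonds have to be made and broken in `C[c:6]1[n:2][n:4][n:5](C2CC2)[n:8]1>>C[C:6]#[N+:8][N-:5]C1CC1.[N:2]#[N:4]`? C6-N2 breaks and N5-N4 breaks, and no new bond forms between atoms that were apart. As drawn, from left to right, this step is a loss of dinitrogen from a 2,5-disubstituted tetrazole to a nitrile imine.

Now walk round the reactant with me, `C[c:6]1[n:2][n:4][n:5](C2CC2)[n:8]1`. You have a ring of five atoms, one carbon and four nitrogens. Start at C6 and go round: C6, N2, N4, N5, N8, and back to C6. What does this ring carry? Two groups, and only two. A methyl group stands on C6, and a cyclopropyl group stands on N5. N2, N4 and N8 carry no group at all. Now put that beside the two breaking bonds. C6-N2 has the methyl-bearing carbon at one end, and N5-N4 has the cyclopropyl-bearing nitrogen at one end. Each breaking bond therefore ends at a ring atom with a group on it, and at a bare nitrogen at its other end.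

Cut those two bonds, and what comes away? N2 and N4 stay joined to one another and leave the ring as dinitrogen, `[N:2]#[N:4]`. What stays behind? You are left with `C[C:6]#[N+:8][N-:5]C1CC1`, where the atoms C6, N8 and N5 stand in a row and the ring of five is gone. Read along that row from the left. The methyl group stands on C6, then comes a triple bond from C6 to N8, then a formal positive charge on N8, and then a formal negative charge on N5, which still carries the cyclopropyl group.

Which other bonds change, then? Two more do, in order and not in connection: C6-N8 and N4-N2. Each is drawn as a triple bond in its product. That makes four bonds that change in this step, and none of the four touches the methyl group or the cyclopropyl group. The reactant carries no formal charge, and neither does dinitrogen. The formal charges of the step stand on N8 and N5 of the other product. One molecule goes in, and two come out.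

A bond's progress is the share made of its change in Wiberg bond order from end to end of the path; the energies, electronic, in the gas phase, at B3LYP-D3(BJ)/def2-SVP, count from the minimum at the reactant end of the path. 43.8 kcal/mol up to the saddle point, +24.5 kcal/mol from end to end of the path. The saddle point has C6-N2 at 1.81 Å (bond order 0.52) and N5-N4 at 2.17 Å (bond order 0.33). At the saddle point the two breaking bonds have come 69% of their way on the mean; its class, 74 steps computed alike, has a median of 68%, with eight of ten from 67% to 71%: this step lies inside that span. Of these steps the half with a reaction energy of +20.4 kcal/mol or under has its saddle points at a median of 68%, the other half at 69%: in this class the two halves do not part clearly; this step is of the more uphill half. Three classes, computed alike and ordered by their median reaction energies, each with that median and, behind it, the median of how far the bonds have come at its saddle points: an addition of a singlet carbene to an alkyne (a cyclopropene forms), 45 steps: -66.8 kcal/mol, 26%; a [2+2] cycloaddition of two ketenes to a 4-alkylidene beta-lactone (the diketene type), 251 steps: -30.8 kcal/mol, 33%; this step's class, 74 steps: +20.4 kcal/mol, 68%.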